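Start with what sits on the reacting atoms, and read it straight off the drawing: `C=C/[CH:1]=[N+:9](/C)[O-:5].C/[CH:2]=[N:3]/C>>C=C[C@@H:1]1[N:9](C)[O:5][C@@H:2](C)[N:3]1C`. What do you see on the left of the arrow? In `C=C/[CH:1]=[N+:9](/C)[O-:5]`, C1 carries one hydrogen and a vinyl group, and a double bond joins it to N9. N9 carries a methyl group and O5. The formal positive charge stands on N9 and the formal negative charge on O5, so the molecule is neutral overall, with its two charges on neighbouring atoms. And the other molecule? In `C/[CH:2]=[N:3]/C`, C2 carries one hydrogen and a methyl group, and a double bond joins it to N3, which bears a methyl group of its own. Count the groups and you have three methyl groups, one each on N9, C2 and N3, and one vinyl group, on C1. The carbon-carbon double bond of that vinyl group stands directly next to C1, and it is drawn on both sides of the arrow.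

The step drawn here, read from left to right, is a 1,3-dipolar cycloaddition of a nitrone to an imine.

What has to change between these atoms? Hold the right side against the left. The product is `C=C[C@@H:1]1[N:9](C)[O:5][C@@H:2](C)[N:3]1C`. C1-N3 forms, and O5-C2 forms. Those are the two new bonds, and each joins an atom of one molecule to an atom of the other. C1-N9 drops to a single bond, and N3-C2 drops to a single bond. Which neighbours does each atom have on the right? C1 is bonded to N9 and N3, and C2 is bonded to N3 and O5. O5 stays on N9, and its formal negative charge is gone, as is the formal positive charge on N9. Follow the atoms round: C1, N9, O5, C2, N3, and back to C1, so a ring closes. Every group stays where it was: the vinyl group on C1, and the methyl groups on N9, C2 and N3. C1 and C2 each end up with four different substituents, and the product is drawn with both of these centres defined. And the transition state? There the reacting atoms form a ring of five atoms, and its shape is endo.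

A bond's progress is the share made of its change in Wiberg bond order from end to end of the path; the energies, electronic, in the gas phase, at B3LYP-D3(BJ)/def2-SVP, count from the complex of the two partners. 26.9 kcal/mol is the barrier, -5.5 kcal/mol the reaction energy. The saddle point in numbers: C1-N3 2.15 Å (bond order 0.36) and O5-C2 1.86 Å (bond order 0.50). 46%: so far, on the mean, the two forming bonds have come at the saddle point; over 39 steps of the class, computed alike, the median is 44%, and the middle eight tenths run from 39% to 47%: this step lies at the upper edge of that span, within a point of its end. Halved at the median of their reaction energies, -12.6 kcal/mol, these steps show a median of 43% at the saddle points of the more downhill half and of 46% in the other half: in this class the bonds have come less far at the saddle points of the more downhill steps; this step is of the less downhill half. Three classes, computed alike and ordered by their median reaction energies, each with that median and, behind it, the median of how far the bonds have come at its saddle points: 357 steps of the kind a 1,3-dipolar cycloaddition of a nitrile sulfide to an alkyne: -75.0 kcal/mol, 18%; this step's own class, 39 steps: -12.6 kcal/mol, 44%; 48 steps of the kind a Nazarov cyclisation: -4.2 kcal/mol, 43%. A next step of this step's class has 5 points to allow for around the class's median: eight of ten or more of its steps keep within that; less far the more downhill that next step is.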